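The forecaster in this case could see the structures, the bonds that change, the level and the medium; it could not see any length, bond order or energy from the calculation. The discussion below stays with this one case, and its starting point is the reaction as drawn: `CO[C:9](=O)[C@@:8]1(C)[CH:2]=[CH:4][C:1](c2ccc(Br)cc2)=[CH:7]1>>CO[C:9](=O)[C@@H:2]1[C:8](C)=[CH:7][C:1](c2ccc(Br)cc2)=[CH:4]1`. As drawn, from left to right, this step is a [1,5]-sigmatropic shift of an acyl group around a cyclopentadiene ring.

The ring holds five carbons: C8, C2, C4, C1 and C7. C8 is its only saturated member, and it carries a methyl group and the ester group, whose carbonyl carbon is C9. C1 carries a bromophenyl group. In the drawn product, C9 sits on C2, which keeps its hydrogen, and the methyl group remains on C8. C9-C8 breaks and C9-C2 forms. C8-C7 and C4-C1 each rise to a double bond, while C2-C4 and C1-C7 each drop to a single bond.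

The forecaster pictured a bridged transition state in which C9 would be partly bonded to both C8 and C2. The forecaster reasoned that an ester group would migrate much more easily than a plain alkyl group, because the carbonyl carbon could accept electron density from the diene into its empty orbital during the transfer. It argued that the methoxy oxygen would blunt this acceptor character, and that the shift would be less favoured than that of an acyl group. It judged that the aryl group on C1 would be remote from the migrating carbon and would have only a mild effect. The product was expected to lie somewhat below the reactant, with the methyl group on a conjugated double bond. The forecaster reasoned that such a product would leave the transition state central. A nearly symmetric bridge was expected, with C9-C2 slightly longer than C9-C8.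

The calculation now takes over, beginning with the shape of the path. The path has a single stage, and the saddle point on it has a single imaginary frequency of 618i cm-1. The bond to be broken enters with C9-C8 at 1.53 Å at the reactant end of the path, and the optimised saddle point has C9-C8 at 1.91 Å at the transition state. The forecast of 2.10 Å for C9-C8 is 0.19 Å longer than the calculated value. The new bond ends with C9-C2 at 1.52 Å at the product end of the path, and its counterpart at the saddle point is C9-C2 at 1.90 Å at the transition state. The forecast of 2.20 Å for C9-C2 is 0.30 Å longer than the calculated value. Setting the two side by side, C9-C2 at the transition state, 1.90 Å, and C9-C8, 1.91 Å, are about the same. Of the stretching of the two forming and breaking bonds in the imaginary mode, C9-C2 makes up 51%.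

Bond orders are the next question, and the bond orders are of Wiberg's kind, in the IAO basis and the charges are IAO charges, at B3LYP-D3(BJ)/def2-SVP. The two bonds to C9 stand as C9-C2 with a bond order of 0.42 at the transition state and C9-C8 with a bond order of 0.42. Around the ring, the computed values include C8-C7 with a bond order of 1.33 and C4-C1 with a bond order of 1.37. Beside them stand C2-C4 with a bond order of 1.37 and C1-C7 with a bond order of 1.40. Measured along the bond-order change, C9-C2 has covered 44% of the way to its product bond order, and C9-C8 has covered 55% of the way to its product bond order. On average the two forming and breaking bonds stand at 49% of their change in bond order, and the step has a synchronicity of 0.89 at the transition state. On the look of the saddle point, the blind forecast that the transition state would be central holds: this is a central transition state.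

The energies remain. The level is ωB97M-V/def2-TZVP//B3LYP-D3(BJ)/def2-SVP in the gas phase and the energies are given in electronic energy, unless something else is named; a barrier is counted from the minimum at the reactant end of the path. Between the two ends, the step carries a -2.7 kcal/mol reaction energy in electronic energy between the minima at the two ends of the path at ωB97M-V/def2-TZVP//B3LYP-D3(BJ)/def2-SVP in the gas phase. The climb comes out as a barrier of 30.6 kcal/mol in electronic energy above the minimum at the reactant end of the path at ωB97M-V/def2-TZVP//B3LYP-D3(BJ)/def2-SVP in the gas phase. The blind forecast of 27.0 kcal/mol for the barrier in electronic energy above the minimum at the reactant end of the path at ωB97M-V/def2-TZVP//B3LYP-D3(BJ)/def2-SVP in the gas phase lies 3.6 kcal/mol under the calculated value.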